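`FC(F)(F)[C:4]#[N+:8][O-:2].C/[CH:3]=[CH:9]/C=O`

Student: How high is the barrier of this cycloaddition, and how does the number depend on the level at which it is evaluated?

Tutor: Begin with the bonds. C4-C3 forms and O2-C9 forms. These are the two new bonds, and they join `FC(F)(F)[C:4]#[N+:8][O-:2]` to `C/[CH:3]=[CH:9]/C=O`. In the first molecule C4 carries the trifluoromethyl group and is drawn with a triple bond to N8, which bears a positive formal charge; O2 on N8 bears the negative one. In the second molecule C3 carries the methyl group and C9 the aldehyde group. As drawn, C4-N8 drops to a double bond, and C3-C9 drops to a single bond. The product is `C[C@H:3]1[C:4](C(F)(F)F)=[N:8][O:2][C@@H:9]1C=O`, whose ring has five members as drawn. At the saddle point the reacting atoms form a ring of five atoms, and the aldehyde carbonyl group is s-cis to the reacting C3-C9 double bond.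

Now the questions. How high is the barrier at the level where the geometries were optimised? What do the other levels say, each taken on those same geometries? Before any energy, the convention: the level is B3LYP-D3(BJ)/def2-SVP in the gas phase and the energies are given in electronic energy, unless something else is named; a barrier is counted from the separated molecules.

For the geometry's own level the climb comes out as a 6.1 kcal/mol barrier in electronic energy above the separated molecules at B3LYP-D3(BJ)/def2-SVP in the gas phase. The other side of the step is described by a reaction energy in electronic energy between the separate, relaxed molecules of the two sides at B3LYP-D3(BJ)/def2-SVP in the gas phase that comes to -42.9 kcal/mol.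

What remains when the dispersion term is left out? On the same geometries the calculation yields a 13.4 kcal/mol barrier in electronic energy above the separated molecules at B3LYP/def2-SVP//B3LYP-D3(BJ)/def2-SVP in the gas phase. On this term, at B3LYP-D3(BJ)/def2-SVP, in electronic energy, the D3(BJ) dispersion term lowers the barrier, counted from the separated molecules, by 7.3 kcal/mol.

Keep the basis set and take the next name. Here the result is a 9.7 kcal/mol barrier in electronic energy above the separated molecules at ωB97X-D/def2-SVP//B3LYP-D3(BJ)/def2-SVP in the gas phase. As for the shift, going from B3LYP-D3(BJ)/def2-SVP to ωB97X-D/def2-SVP//B3LYP-D3(BJ)/def2-SVP, in electronic energy in the gas phase, raises the barrier, counted from the separated molecules, by 3.6 kcal/mol.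

Then come the levels with other basis sets. One of them has a 10.2 kcal/mol barrier in electronic energy above the separated molecules at PBE0-D3(BJ)/def2-TZVP//B3LYP-D3(BJ)/def2-SVP in the gas phase. Against the geometry's own level, going from B3LYP-D3(BJ)/def2-SVP to PBE0-D3(BJ)/def2-TZVP//B3LYP-D3(BJ)/def2-SVP, in electronic energy in the gas phase, raises the barrier, counted from the separated molecules, by 4.1 kcal/mol.

With the same basis set as that one, the next level returns an 11.7 kcal/mol barrier in electronic energy above the separated molecules at ωB97M-V/def2-TZVP//B3LYP-D3(BJ)/def2-SVP in the gas phase. Going from B3LYP-D3(BJ)/def2-SVP to ωB97M-V/def2-TZVP//B3LYP-D3(BJ)/def2-SVP, in electronic energy in the gas phase, raises the barrier, counted from the separated molecules, by 5.6 kcal/mol.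

One level is left, and on those geometries it has an 11.5 kcal/mol barrier in electronic energy above the separated molecules at M06-2X/6-311+G(d,p)//B3LYP-D3(BJ)/def2-SVP in the gas phase. Going from B3LYP-D3(BJ)/def2-SVP to M06-2X/6-311+G(d,p)//B3LYP-D3(BJ)/def2-SVP, in electronic energy in the gas phase, raises the barrier, counted from the separated molecules, by 5.4 kcal/mol. Outside that comparison, ωB97M-V/def2-TZVP, which benchmarks usually find more accurate, gives this step a reaction energy of -50.7 kcal/mol on the same geometries.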